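`C[C:6](C)=[CH:4]F.Fc1ccc([C:1](=[O:7])[O:2][OH:10])cc1`

Two methyl groups sit on C6, and a fluorine and a hydrogen sit on C4, the two carbons of the double bond in the alkene of the reaction `C[C:6](C)=[CH:4]F.Fc1ccc([C:1](=[O:7])[O:2][OH:10])cc1>>C[C:6]1(C)[C@H:4](F)[O:10]1.Fc1ccc([C:1]([OH:7])=[O:2])cc1`. The step drawn here, read from left to right, is an epoxidation of an alkene by a peracid (the Prilezhaev reaction). The peracid on the left has its carbonyl carbon C1 on a benzene ring that carries a fluorine para to it. C1 is double-bonded to O7 and single-bonded to O2, and the chain runs on from O2 through O10 to H10. Two molecules stand on the right. One is the epoxide `C[C:6]1(C)[O:10][C@H:4]1F`, in which O10 bridges C6 and C4. The other is the carboxylic acid `[O:2]=[C:1]([OH:7])c1ccc(F)cc1`, formed from the peracid. The epoxide is a three-membered ring of two carbons and one oxygen. Two carbon-oxygen bonds are new in it, C6-O10 and C4-O10, and C6-C4 drops to a single bond. O10 passes from the peracid to the alkene, and O10-O2 breaks. H10 passes as well: O10-H10 breaks and H10-O7 forms. At C1 the two oxygens exchange roles: C1-O7 drops to a single bond and O2-C1 rises to a double bond. O7 is now the hydroxyl oxygen of the acid, and O2 is its carbonyl oxygen. In the epoxide, C4 is bonded to both fluorine and oxygen, and it is drawn with a defined configuration. The comparison is of electronic energies in the gas phase; both levels are run on one set of geometries, from B3LYP-D3(BJ)/def2-SVP; each reaction energy is taken between the separate, relaxed molecules of the two sides. This step's reaction energy reads -60.5 kcal/mol at M06-2X/def2-TZVP and -58.2 kcal/mol at ωB97M-V/def2-TZVP: a shift of +2.3 kcal/mol. Over 503 counted steps of this class, the median shift is +3.1 kcal/mol and eight of ten fall between +2.5 kcal/mol and +3.8 kcal/mol; this step is among those counted and lies under that span. Given a further step of the class, the reaction energy at ωB97M-V/def2-TZVP is estimated as the one at M06-2X/def2-TZVP plus 3.1 kcal/mol, give or take 0.7 kcal/mol, that span's farthest reach from its median; the margin is on the shift between the two levels alone, not on how accurate either level is. Worked on this step, -60.5 kcal/mol plus 3.1 kcal/mol makes -57.4 kcal/mol; the calculation at ωB97M-V/def2-TZVP has -58.2 kcal/mol; the difference, 0.8 kcal/mol, is outside the margin.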